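The bonds to be made and broken, named by atom label, can all be read from this drawing: `CC[N+:5](=[CH2:7])[O-:6].CN(C)C(=O)[C:1]#[N:3]>>CC[N:5]1[CH2:7][N:3]=[C:1](C(=O)N(C)C)[O:6]1`. The step drawn here, read from left to right, is a 1,3-dipolar cycloaddition of a nitrone to a nitrile. Two new bonds have to be made, C7-N3 and O6-C1, and no pair of atoms comes apart anywhere in the drawing. One partner, `[CH2:7]=[N+:5]([O-:6])CC`, brings three reacting atoms in a row: C7, N5 and O6. C7 is a methylene end with two hydrogens, tied to N5 by a double bond. N5 carries a positive formal charge and an ethyl group. O6 carries a negative formal charge and is bonded to N5 alone. The other partner, `CN(C)C(=O)[C:1]#[N:3]`, brings two reacting atoms, C1 and N3, joined by the triple bond of its cyano group. N3 bears nothing else. C1 bears the carbonyl carbon of a dimethylamide group, whose nitrogen holds two methyl groups; that group stays on C1 and none of its own bonds appear among the changes. Three atoms from one partner and two from the other make up the new ring. C7 takes N3 as a new neighbour through the new bond C7-N3, and O6 takes C1 as a new neighbour through the new bond O6-C1. In the same step C7-N5 drops to a single bond and N3-C1 drops to a double bond. N5-O6 is drawn as a single bond on both sides of the arrow. The product, `CC[N:5]1[CH2:7][N:3]=[C:1](C(=O)N(C)C)[O:6]1`, is an uncharged five-membered ring running O6, N5, C7, N3, C1 and back to O6, with the ethyl group on N5 and the dimethylamide group on C1. B3LYP-D3(BJ)/def2-SVP, gas phase, for energies, geometries and harmonic frequencies alike; in this class two molecules meet at the saddle point, and both barriers count from the separated molecules. The energy that vibrations keep at absolute zero, the zero-point energy, differs between starting point and saddle point: that difference is added. A correction of +1.7 kcal/mol leads from 5.4 kcal/mol in electronic energy to 7.1 kcal/mol with zero-point energy. 49 reactions counted for the class: a median correction of +1.5 kcal/mol, four in five between +1.1 kcal/mol and +1.7 kcal/mol. Adding 1.5 kcal/mol to the electronic barrier of each of these reactions gave the one with zero-point energy to within 0.4 kcal/mol in at least four cases in five: the margin to keep. Here: 6.9 kcal/mol by the sum, 7.1 kcal/mol by the calculation: 0.2 kcal/mol apart, inside the margin.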